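Which bonds change in `C[N-:4][N+:9]#[C:7]C(F)(F)F.N#C[C:6]#[C:2]C#N>>C[n:4]1[n:9][c:7](C(F)(F)F)[c:6](C#N)[c:2]1C#N`, what stands at the reacting atoms, and what margin does a further step of this class call for? As drawn, from left to right, this step is a 1,3-dipolar cycloaddition of a nitrile imine to an alkyne. Two new bonds have to be made, C7-C6 and N4-C2, and no bond has to be broken outright. On the left stands the nitrile imine: N4 bears a methyl group and the formal negative charge, N9 bears the formal positive charge and no substituent, and C7, triple-bonded to N9, bears a trifluoromethyl group. Its partner is an alkyne: C6 and C2 are joined by a triple bond, each of them bears a cyano group, and neither bears a hydrogen. On the right stands one molecule, a pyrazole carrying all four of those groups, whose ring of five atoms runs N4, N9, C7, C6, C2 and closes through N4-C2. In it, N9 is the one ring atom without a substituent, lying between N4 and C7. In the Kekulé form of that ring, C7-N9 drops to a double bond from a triple bond, and C6-C2 drops to a double bond from a triple bond. N4 and N9 carry no formal charge there. The comparison is of electronic energies in the gas phase; a reaction energy is the difference between the separate, relaxed molecules of the two sides; the geometries come from B3LYP-D3(BJ)/def2-SVP and stay the same at both levels. The reaction energy of this step is -105.8 kcal/mol at B3LYP/def2-SVP, -113.2 kcal/mol at B3LYP-D3(BJ)/def2-SVP: a shift of -7.4 kcal/mol. In this class, with 384 steps counted, the same change of level shifts the reaction energy by -7.7 kcal/mol in the median, by -9.7 kcal/mol to -5.3 kcal/mol in eight of ten; among those counted, this step lies inside that span. For a further step of this class, the reaction energy at B3LYP-D3(BJ)/def2-SVP is estimated as the one at B3LYP/def2-SVP less 7.7 kcal/mol; the margin is 2.4 kcal/mol, as far as that span reaches from the median; such a margin covers the move from one level to the other and says nothing of the error left at the second. On this step: -105.8 kcal/mol less 7.7 kcal/mol gives -113.5 kcal/mol; at B3LYP-D3(BJ)/def2-SVP the calculation gives -113.2 kcal/mol; 0.3 kcal/mol apart, inside the margin.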